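The bonds to make and break are named by their atom labels on this drawing: `CC(=O)OC[CH2:4][C:5](=[O:8])[N-:9][N+:6](C)(C)C>>CC(=O)OC[CH2:4][N:9]=[C:5]=[O:8].C[N:6](C)C`. The step drawn here, read from left to right, is a Curtius-type rearrangement of an N-acyl aminimide, the carbon group passing from the acyl carbon to nitrogen as the tertiary amine leaves.

C4-N9 forms on the product side. C4-C5 and N9-N6 are gone from it. C5-N9 rises to a double bond in the drawing.

The reactant `CC(=O)OC[CH2:4][C:5](=[O:8])[N-:9][N+:6](C)(C)C` is one molecule with no net charge and two formal charges: N9 carries the negative charge and N6 the positive one. N6 bears three methyl groups and is bonded to N9, which is also bonded to the acyl carbon C5. C5 is double-bonded to O8 and single-bonded to the methylene carbon C4. C4 belongs to a two-carbon chain whose other carbon is bonded to the oxygen of an acetate ester.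

The product side holds two separate molecules, neither with a formal charge. One of them, `CC(=O)OC[CH2:4][N:9]=[C:5]=[O:8]`, is an isocyanate with the acetate ester at the far end of its two-carbon chain. Its nitrogen N9 is bonded to C4 and double-bonded to C5, and C5 has just two neighbours, N9 and O8. The other, `C[N:6](C)C`, is trimethylamine, in which N6 bears its three methyl groups.

Reaction energies are differences between the separate, relaxed molecules of the two sides; both levels are run on one set of geometries, from B3LYP-D3(BJ)/def2-SVP; electronic energies in the gas phase are used throughout. From B3LYP-D3(BJ)/def2-SVP to ωB97M-V/def2-TZVP this step's reaction energy goes from -14.7 kcal/mol to -12.5 kcal/mol; that is a shift of +2.2 kcal/mol. Among the 33 steps counted for this class, shifts run from +2.3 kcal/mol to +3.3 kcal/mol in eight cases of ten, with a median of +3.1 kcal/mol; this step, one of those counted, lies under that span. On a further step of the class, its reaction energy at B3LYP-D3(BJ)/def2-SVP plus 3.1 kcal/mol stands for the one at ωB97M-V/def2-TZVP, allowing 0.8 kcal/mol, as far as that span reaches from the median; such a margin covers the move from one level to the other and says nothing of the error left at the second. On this step: -14.7 kcal/mol plus 3.1 kcal/mol gives -11.6 kcal/mol; the value computed at ωB97M-V/def2-TZVP is -12.5 kcal/mol, 0.9 kcal/mol away, outside the margin; taken over unchanged, the value at B3LYP-D3(BJ)/def2-SVP would lie 2.2 kcal/mol from the one at ωB97M-V/def2-TZVP.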